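`O=[C:2]=[CH:6]F.CCC[CH:9]=[O:5]>>CCC[C@H:9]1[C@H:6](F)[C:2](=O)[O:5]1`

`O=[C:2]=[CH:6]Cl.CCC[CH:9]=[O:5]>>CCC[C@@H:9]1[C@@H:6](Cl)[C:2](=O)[O:5]1`

One class holds both reactions shown: taken from left to right as drawn, either one is a [2+2] cycloaddition of a ketene with a carbonyl compound to a beta-lactone.

The single change between the two reactions is one group: fluorine in the fluoro member, chlorine in the chloro member. The left-hand side of each reaction holds two separate molecules: a halogen-bearing ketene, with C2 double-bonded to C6, and butanal, with its aldehyde carbon C9 double-bonded to O5. The right-hand side of each holds one molecule, a four-membered ring of C2, C6, C9 and O5. Two bonds are new on that side: C6-C9 forms, and C2-O5 forms. C6-C2 drops to a single bond, and C9-O5 drops to a single bond. On both sides the halogen sits directly on C6, an atom whose bonds change. On the left-hand side C6 is a ketene carbon; on the right-hand side it is a ring carbon between C2 and C9.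

Structures are not part of the comparison: reactants and products are the gas-phase ones in both media; one definition serves both members: right-hand side less left-hand side, taken between the separate, relaxed molecules of the two sides; a difference of 1.0 kcal/mol or less is too close to call; above that, the lower reaction energy is the more negative or less positive one; the four reaction energies are electronic energies, computed at B3LYP-D3(BJ)/def2-SVP.

In the gas phase, -43.8 kcal/mol is computed as the reaction energy of the fluoro member, -37.1 kcal/mol as that of the chloro member; the difference comes to 6.7 kcal/mol, and the lower value belongs to the fluoro member.

In a conductor-like polarizable continuum model of acetonitrile the fluoro member shows a reaction energy of -44.1 kcal/mol, the chloro member one of -37.5 kcal/mol: the fluoro member is lower in reaction energy by 6.6 kcal/mol.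

On paper, the chloro member's reaction forwards and the fluoro member's backwards add up to an exchange, whose energy is the chloro member's reaction energy less the fluoro member's.

The fluoro member's reaction energy shifts by -0.3 kcal/mol between the gas phase and the conductor-like model of acetonitrile; the chloro member's shifts by -0.4 kcal/mol; the difference was +6.7 kcal/mol and becomes +6.6 kcal/mol: a change of 0.1 kcal/mol.

For 461 pairs from 357 reactions of the class, a reaction energy shifts by 0.5 kcal/mol in the median, a difference by 0.3 kcal/mol (sizes only); eight in ten differences change by 0.8 kcal/mol at most; for the 393 pairs that can be ranked in the gas phase, the ranking in the conductor-like model of acetonitrile is the same in 383, reversed in none and too close to call in 10; this pair is part of that count.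

If a further pair from the class is to be judged, no correction is applied: the difference in the gas phase is taken over in the conductor-like model of acetonitrile, and eight times out of ten that misses by 0.8 kcal/mol or less; of the 393 ranked pairs the ranking survives in 383; the 0.3 kcal/mol of a difference compares with 0.5 kcal/mol for a reaction energy on its own: larger, though not double; the counts compare one setting with the other and give no verdict on the continuum model.

The rule, applied to this pair, misses by 0.1 kcal/mol, within the 0.8 kcal/mol allowed; and the fluoro member keeps the lower reaction energy from the gas phase to the conductor-like model of acetonitrile.

How often such an estimate holds was counted on some computed cases of the class; for further cases it may hold less often.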